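The one bond that has to be made in `CC(C)(C)[C:8](/[CH:5]=[N:2]/C)=[N+:9]=[N-:4]>>CC(C)(C)[c:8]1[cH:5][n:2](C)[n:4][n:9]1` is N2-N4, and the drawing has no bond that breaks outright. The step drawn here, read from left to right, is a ring closure of an alpha-diazoimine to a 1,2,3-triazole. The reactant is an open chain in which a diazo unit and an imine stand on neighbouring carbon atoms. C8 is the diazo carbon, and the diazo unit runs from it through N9 to the terminal atom N4, with the formal positive charge on N9 and the formal negative charge on N4. C5 is the imine carbon, and its double bond goes to N2. The new N2-N4 bond joins the imine nitrogen to the terminal diazo nitrogen and closes the ring. The formal charges on N9 and N4 are absent from the product as drawn. The product is a neutral five-membered ring of three nitrogen atoms and two carbon atoms. Written with localised double bonds, the ring shows three further changes: C5-C8 rises to a double bond, and N2-C5 and C8-N9 each drop to a single bond. Of the reacting atoms, C8 bears a tert-butyl group, N2 bears a methyl group and C5 bears one hydrogen atom, while N4 and N9 bear no substituent. Everything here is at B3LYP-D3(BJ)/def2-SVP in the gas phase, the geometries and harmonic frequencies too; for both reaction energies the reactant side's energy is taken off the product side's: a difference between the reactant and the product, each at its lowest located minimum; throughout this class one molecule becomes another; free energies are for ideal gases at 298.15 K, each species at 1 atm. The correction of this step is +2.2 kcal/mol: its reaction energy is -23.2 kcal/mol in electronic energy and -21.0 kcal/mol in free energy. By itself the entropy term is +0.8 kcal/mol: no molecule is gained or lost, so little free motion is traded for vibration or back; zero-point energy and thermal enthalpy make up the other +1.4 kcal/mol of the correction. Across all classes, over 14,077 computed steps in which one molecule becomes another (none larger than 26 non-hydrogen atoms), the corrections have their median at 0.0 kcal/mol; -1.7 kcal/mol to +2.8 kcal/mol holds four in five; where no class is known, nothing is added to the electronic reaction energy; keep a margin of 2.8 kcal/mol. Narrowed to this class (92 counted steps) the median correction is +3.1 kcal/mol and four in five fall between +2.3 kcal/mol and +3.7 kcal/mol; this step lies under that range. For a further step of the class: add 3.1 kcal/mol to its electronic reaction energy to obtain the one in free energy; margin 0.8 kcal/mol, as far as that range reaches from the median; neither margin says how accurate a reaction energy is at this level: each measures the spread of the correction. This step by the coarser rule: -23.2 kcal/mol unchanged, against -21.0 kcal/mol from the calculation, a gap of 2.2 kcal/mol, inside that rule's margin of 2.8 kcal/mol. The class's rule on this step: -23.2 kcal/mol plus 3.1 kcal/mol gives -20.1 kcal/mol, 0.9 kcal/mol from the computed -21.0 kcal/mol, outside the class's margin of 0.8 kcal/mol; the nearer estimate is the class's.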